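In the reaction `C/[CH:2]=[N+:8](/C)[O-:6].CCC/[CH:9]=[CH:4]/C>>CCC[C@@H:9]1[C@H:2](C)[N:8](C)[O:6][C@H:4]1C`, a methyl group sits on C2 and another on N8, O6 carries the negative formal charge, and the two alkene carbons bear a methyl group on C4 and a propyl chain on C9. The step drawn here, read from left to right, is a 1,3-dipolar cycloaddition of a nitrone to an alkene. Two bonds form, C2-C9 and O6-C4. C2-N8 drops to a single bond, and C9-C4 drops to a single bond. The product ring has five atoms: C2, N8, O6, C4 and C9. The path to this ring runs through an endo transition state.

The forecaster reasoned that an alkene bearing only alkyl groups would offer no strong electronic bias toward a lower barrier. It reasoned that the intrinsic barrier of the nitrone would therefore set the height. The forecaster argued that substituents on the carbon ends of both partners should push the barrier somewhat further up. From the structures one would expect a clear release of energy as the carbon-carbon pi bond and the carbon-nitrogen-oxygen pi system give way to two sigma bonds. The forecaster judged that the four substituents around the new ring would moderate that driving force.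

From here on, unless the sentence names something else, read every energy as electronic energy at ωB97M-V/def2-TZVP on geometries from B3LYP-D3(BJ)/def2-SVP in the gas phase and every barrier as measured from the separated molecules. The calculation gives a barrier of 19.6 kcal/mol at ωB97M-V/def2-TZVP//B3LYP-D3(BJ)/def2-SVP in the gas phase, in electronic energy, above the separated molecules. The blind forecast of 19.0 kcal/mol for the barrier in electronic energy above the separated molecules at ωB97M-V/def2-TZVP//B3LYP-D3(BJ)/def2-SVP in the gas phase proved 0.6 kcal/mol too low, which counts as a hit.

The starting point of the count is a choice. The two partners first meet in a complex, the minimum at the reactant end of the path, and this zero carries a barrier of 24.8 kcal/mol at ωB97M-V/def2-TZVP//B3LYP-D3(BJ)/def2-SVP in the gas phase, in electronic energy, above the complex of the two partners. Counted from the complex of the two partners the barrier in electronic energy at B3LYP-D3(BJ)/def2-SVP in the gas phase is 6.9 kcal/mol higher than counted from the separated molecules. One caution: in a basis of this size each partner borrows the other's basis functions once the two are close, which lowers the complex and the transition state by a few kcal/mol against the separated molecules (basis-set superposition).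

The next variable is the level of theory, with the structures held fixed. In one line, on the geometries optimised at B3LYP-D3(BJ)/def2-SVP, the saddle point's and those of the minima on both sides, the barrier in electronic energy above the separated molecules in the gas phase comes to 13.7 kcal/mol at B3LYP-D3(BJ)/def2-SVP, 22.9 kcal/mol at B3LYP/6-31G(d), 21.4 kcal/mol at ωB97X-D/def2-TZVP and 19.6 kcal/mol at ωB97M-V/def2-TZVP. Going from B3LYP-D3(BJ)/def2-SVP to B3LYP/6-31G(d)//B3LYP-D3(BJ)/def2-SVP, in electronic energy in the gas phase, raises the barrier, counted from the separated molecules, by 9.2 kcal/mol. In the same way, going from B3LYP-D3(BJ)/def2-SVP to ωB97X-D/def2-TZVP//B3LYP-D3(BJ)/def2-SVP, in electronic energy in the gas phase, raises the barrier, counted from the separated molecules, by 7.7 kcal/mol.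

What remains is where the step leads. The path closes with a -25.5 kcal/mol reaction energy at ωB97M-V/def2-TZVP//B3LYP-D3(BJ)/def2-SVP in the gas phase, in electronic energy, between the minima at the two ends of the path. The geometry's own level yields a -20.0 kcal/mol reaction energy at B3LYP-D3(BJ)/def2-SVP in the gas phase, in electronic energy, between the minima at the two ends of the path. The step comes to a -31.4 kcal/mol reaction energy at ωB97M-V/def2-TZVP//B3LYP-D3(BJ)/def2-SVP in the gas phase, in electronic energy, between the separate, relaxed molecules of the two sides. The blind forecast of -20.0 kcal/mol for the reaction energy in electronic energy between the separate, relaxed molecules of the two sides at ωB97M-V/def2-TZVP//B3LYP-D3(BJ)/def2-SVP in the gas phase proved 11.4 kcal/mol too high.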